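Question: for the ring closure of `CN(C)/[CH:3]=[CH:5]/COC/[CH:1]=[CH:6]/[CH:8]=[CH2:2]` to `CN(C)[C@@H:3]1[CH2:2][CH:8]=[CH:6][C@@H:1]2COC[C@H:5]21`, follow the path from the reactant end to the product end and say where the transition state lies, what its barrier is, and in what order the two new bonds are made.

Answer. At the reactant end every bond is still as drawn. The molecule is one open chain. At one end sits a butadiene unit made of C1, C6, C8 and C2, with C2 as the terminal methylene carbon. At the other end sits the C3-C5 double bond, and C3 carries the dimethylamino group. An ether bridge of a methylene group, an oxygen atom and a second methylene group links C1 to C5.

The product tells which bonds must change. C2-C3 forms and C1-C5 forms. These two bonds close a six-membered carbon ring out of the labelled atoms. The ether bridge joins C1 and C5, so the closure of C1-C5 also makes a five-membered ring that holds the oxygen atom, and the two rings share this bond. Within the chain, C2-C8 drops to a single bond, C6-C1 drops to a single bond, and C3-C5 drops to a single bond. C8-C6 rises to a double bond. The saddle point has the trans shape.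

Three things are open. How do the two carbon pairs stand at the start of the stretch in which the bonds change? Where on that stretch does the top of the energy profile lie, and how high is it? Do the two new bonds grow together or one after the other?

Two conventions come in front of the numbers. First, bond orders are Wiberg bond orders in the IAO basis. Second, unless something else is named, an energy here is an electronic energy at B3LYP-D3(BJ)/def2-SVP in the gas phase, and a barrier is counted from the minimum at the reactant end of the path.

The place to look at the start of the stretch is the pair of gaps between the carbon atoms that are to be joined. In the calculation, 3% into the stretch of the path in which the bonds change, the electronic energy at B3LYP-D3(BJ)/def2-SVP in the gas phase stands at 11.0 kcal/mol above the minimum at the reactant end of the path; C2-C3 is 3.19 Å long (bond order 0.04), C1-C5 is 2.42 Å long (0.10).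

Next comes the top of the profile and its place on the stretch. The computed path shows that the transition state comes at 34% of the stretch of the path in which the bonds change. Its height is a barrier in electronic energy above the minimum at the reactant end of the path at B3LYP-D3(BJ)/def2-SVP in the gas phase that comes to 22.0 kcal/mol. A single-point energy on the same geometries yields a barrier in electronic energy above the minimum at the reactant end of the path at ωB97M-V/def2-TZVP//B3LYP-D3(BJ)/def2-SVP in the gas phase that comes to 26.6 kcal/mol.

Now the sequence of the two closures, which the bond orders along the path decide. By that count, along the path C1-C5 changes before C2-C3.

What remains is the far end of the stretch, where both rings of the product are to be checked through the same two carbon pairs. There the calculation finds that 100% into the stretch of the path in which the bonds change, the electronic energy at B3LYP-D3(BJ)/def2-SVP in the gas phase stands at 13.9 kcal/mol below the minimum at the reactant end of the path; C2-C3 is 1.74 Å long (bond order 0.89), C1-C5 is 1.55 Å long (0.95).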